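The forecaster could see the drawn structures of one step, the bonds that change, the level, the medium and the question asked; it could see no calculated number of any kind. The step as drawn is `COC(=O)CC[N:2](C)C.C[CH2:1][Br:7]>>COC(=O)CC[N+:2](C)(C)[CH2:1]C.[Br-:7]`. The step drawn here, read from left to right, is a Menshutkin reaction (an amine with an alkyl halide). Partner A is `COC(=O)CC[N:2](C)C`, which bears N2, and partner B is `C[CH2:1][Br:7]`, which bears C1 and Br7. In partner A, N2 carries two methyl groups and a chain of two methylene carbons that ends in the ester group. In partner B, C1 carries a methyl group and Br7. N2-C1 forms and C1-Br7 breaks in the same step.

From these structures the forecaster reasoned that N2 would attack C1 from the side opposite Br7. The forecaster thought that the ester group would pull on N2 only weakly through the two saturated carbons, and it reasoned that N2 would be only slightly weakened as a nucleophile. The forecaster judged that C1 would stay readily accessible, since a primary carbon with one methyl group should offer no serious hindrance. Bromide should be a good leaving group. The forecaster reasoned from these points to a figure for the barrier above the separated molecules. It pictured a central transition state. Then the forecaster reasoned its way to one distance for each of the two bonds.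

In the calculation that follows, energies are given in electronic energy at ωB97M-V/def2-TZVP//B3LYP-D3(BJ)/ma-def2-SVP (with p functions on hydrogen) in a conductor-like polarizable continuum model of acetonitrile, unless something else is named, and a barrier is counted from the separated molecules; the geometries were optimised in that medium too. The path has a single stage. Keeping the structures of the saddle point and of the minima on both sides as B3LYP-D3(BJ)/ma-def2-SVP (with p functions on hydrogen) gave them, the barrier in electronic energy above the separated molecules in a conductor-like polarizable continuum model of acetonitrile is 5.9 kcal/mol at B3LYP-D3(BJ)/ma-def2-SVP (with p functions on hydrogen), 7.0 kcal/mol at B3LYP-D3(BJ)/def2-TZVP, 11.5 kcal/mol at M06-2X/def2-TZVP, 11.7 kcal/mol at ωB97X-D/def2-TZVP and 11.5 kcal/mol at ωB97M-V/def2-TZVP. The blind forecast of 22.5 kcal/mol for the barrier in electronic energy above the separated molecules at ωB97M-V/def2-TZVP//B3LYP-D3(BJ)/ma-def2-SVP (with p functions on hydrogen) in a conductor-like polarizable continuum model of acetonitrile lies 11.0 kcal/mol over the calculated value. For the whole step, the calculation has a -24.3 kcal/mol reaction energy in electronic energy between the separate, relaxed molecules of the two sides at ωB97M-V/def2-TZVP//B3LYP-D3(BJ)/ma-def2-SVP (with p functions on hydrogen) in a conductor-like polarizable continuum model of acetonitrile. The medium bears on the climb as well: going from the gas phase to a conductor-like polarizable continuum model of acetonitrile at B3LYP-D3(BJ)/ma-def2-SVP (with p functions on hydrogen), both on the geometries optimised in a conductor-like polarizable continuum model of acetonitrile, in electronic energy, lowers the barrier, counted from the separated molecules, by 8.0 kcal/mol. Two other media complete the series: going from the gas phase to a conductor-like polarizable continuum model of dichloromethane at B3LYP-D3(BJ)/ma-def2-SVP (with p functions on hydrogen), both on the geometries optimised in a conductor-like polarizable continuum model of acetonitrile, in electronic energy, lowers the barrier, counted from the separated molecules, by 7.0 kcal/mol, and going from the gas phase to a conductor-like polarizable continuum model of water at B3LYP-D3(BJ)/ma-def2-SVP (with p functions on hydrogen), both on the geometries optimised in a conductor-like polarizable continuum model of acetonitrile, in electronic energy, lowers the barrier, counted from the separated molecules, by 8.1 kcal/mol.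

The cost of reaching the saddle point divides between the partners: the 0.2 kcal/mol of electronic energy to distort partner A, the 16.7 kcal/mol of electronic energy to distort partner B and the electronic interaction energy of -11.0 kcal/mol between them add up to the barrier of 5.9 kcal/mol in electronic energy above the separated molecules at B3LYP-D3(BJ)/ma-def2-SVP (with p functions on hydrogen) in a conductor-like polarizable continuum model of acetonitrile. Among the frontier orbitals, the gap from the HOMO of partner A to the LUMO of partner B at B3LYP-D3(BJ)/ma-def2-SVP (with p functions on hydrogen), 5.4 eV, is smaller than the gap from the HOMO of partner B to the LUMO of partner A at B3LYP-D3(BJ)/ma-def2-SVP (with p functions on hydrogen), 7.4 eV.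

Next come the two bonds themselves. The bond that breaks runs from C1-Br7 at 2.01 Å at the reactant end of the path to C1-Br7 at 2.45 Å at the transition state. The forecast of 2.45 Å for C1-Br7 is exactly the calculated value and counts as a hit. For the bond that forms, the optimised saddle point has N2-C1 at 2.33 Å. The forecast of 2.10 Å for N2-C1 is 0.23 Å shorter than the calculated value. This bond ends with N2-C1 at 1.53 Å at the product end of the path. The three reacting atoms form an angle N2-C1-Br7 of 159° at the transition state.

Charges are IAO charges and bond orders are Wiberg bond orders in the IAO basis, at B3LYP-D3(BJ)/ma-def2-SVP (with p functions on hydrogen). The saddle point has N2-C1 with a bond order of 0.27 at the transition state and C1-Br7 with a bond order of 0.51. Charge has shifted between the partners: partner A has given up 0.24 e of charge at the transition state, and partner B has taken up 0.24 e of charge at the transition state. On the departing atom the charges run from Br7 with a charge of -0.18 e at the reactant end of the path to Br7 with a charge of -0.60 e at the transition state. On the central carbon they run from C1 with a charge of -0.22 e at the reactant end of the path to C1 with a charge of -0.08 e at the transition state. On the attacking atom they run from N2 with a charge of -0.24 e at the reactant end of the path to N2 with a charge of -0.15 e at the transition state.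

How far have the bonds come? N2-C1 has made 29% of its change in bond order, and C1-Br7 has made 46% of its change in bond order. On average the two forming and breaking bonds stand at 38% of their change in bond order, with a synchronicity of 0.77 at the transition state. The blind forecast that the transition state would be central does not hold: the saddle point is early.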